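`Fc1c(F)c(F)c([N:5]=[N+:9]=[N-:7])c(F)c1F.C[C:6]#[CH:3]`

Note to self on this step. The azide carries a pentafluorophenyl ring on N5, with N9 in the middle and N7 at the free end. The alkyne carries a methyl group on C6 and a hydrogen on C3. Drawn out: `Fc1c(F)c(F)c([N:5]=[N+:9]=[N-:7])c(F)c1F.C[C:6]#[CH:3]>>C[c:6]1[n:5](-c2c(F)c(F)c(F)c(F)c2F)[n:9][n:7][cH:3]1`. As drawn, from left to right, this step is a 1,3-dipolar cycloaddition of an azide to an alkyne. Two bonds form, N5-C6 and N7-C3. The product has a five-membered ring of three nitrogens and two carbons, with the methyl-bearing carbon next to the aryl-bearing nitrogen.

What should the barrier be, from the structures alone? The forecaster reasoned that the pentafluorophenyl ring would pull density out of the azide and take a little off the barrier. It expected the methyl group on C6 to end up beside the aryl-bearing N5 and push the barrier back up. It expected a twist of the ring out of the forming heterocycle to cost conjugation as well. The forecaster reasoned that trading pi bonds for sigma bonds and gaining an aromatic ring should make the reaction strongly exothermic. It expected the methyl and aryl groups to change that energy very little.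

Time for numbers. Unless something else is named, an energy here is an electronic energy at ωB97M-V/def2-TZVP on geometries from B3LYP-D3(BJ)/def2-SVP in the gas phase and a barrier is counted from the separated molecules. Passing the saddle point costs a 17.9 kcal/mol barrier above the separated molecules, in electronic energy at ωB97M-V/def2-TZVP//B3LYP-D3(BJ)/def2-SVP in the gas phase. The blind forecast of 26.0 kcal/mol for the barrier in electronic energy above the separated molecules at ωB97M-V/def2-TZVP//B3LYP-D3(BJ)/def2-SVP in the gas phase was 8.1 kcal/mol too high.

How far does the number move with the level? Level after level on the same structures (the saddle point and the minima on both sides, from B3LYP-D3(BJ)/def2-SVP), the barrier in electronic energy above the separated molecules in the gas phase reads 11.8 kcal/mol at B3LYP-D3(BJ)/def2-SVP, 15.6 kcal/mol at B3LYP/6-31G(d), 17.8 kcal/mol at M06-2X/6-311+G(d,p) and 17.9 kcal/mol at ωB97M-V/def2-TZVP. Now each shift on its own. With B3LYP-D3(BJ)/def2-SVP as the reference, B3LYP/6-31G(d)//B3LYP-D3(BJ)/def2-SVP gives a barrier, counted from the separated molecules, that is 3.8 kcal/mol higher, in electronic energy in the gas phase. The other shift: with B3LYP-D3(BJ)/def2-SVP as the reference, M06-2X/6-311+G(d,p)//B3LYP-D3(BJ)/def2-SVP gives a barrier, counted from the separated molecules, that is 6.0 kcal/mol higher, in electronic energy in the gas phase.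

Now where the step leads. The path ends with a reaction energy of -62.5 kcal/mol between the minima at the two ends of the path, in electronic energy at B3LYP-D3(BJ)/def2-SVP in the gas phase. It also has a reaction energy of -65.1 kcal/mol between the minima at the two ends of the path, in electronic energy at ωB97M-V/def2-TZVP//B3LYP-D3(BJ)/def2-SVP in the gas phase. The calculation adds a reaction energy of -70.9 kcal/mol between the separate, relaxed molecules of the two sides, in electronic energy at ωB97M-V/def2-TZVP//B3LYP-D3(BJ)/def2-SVP in the gas phase. The blind forecast of -62.0 kcal/mol for the reaction energy in electronic energy between the separate, relaxed molecules of the two sides at ωB97M-V/def2-TZVP//B3LYP-D3(BJ)/def2-SVP in the gas phase was 8.9 kcal/mol too high.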